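The two reactions share one skeleton. In the hydrogen member, `[H]/N=[CH:6]/[O:9][CH:1]=[C:8](C)C`, the imidoyl carbon C6 is bonded to O9, O9 to C1, and C1 is doubly bonded to C8, which bears two methyl groups. The step moves C6 from oxygen to carbon, giving `[H]/N=[CH:6]/[C:8](C)(C)[CH:1]=[O:9]`. C8-C6 forms and C6-O9 breaks. The reacting atoms form a ring of four atoms at the transition state. The methyl member, `[H]/N=[CH:6]/[O:9][C:1](C)=[C:8](C)C`, differs only in the group on C1, a methyl group in place of hydrogen, and ends in `[H]/N=[CH:6]/[C:8](C)(C)[C:1](C)=[O:9]`. C1 gains or loses no drawn bond to a new partner. It stands between O9 and C8, next to both atoms at which C6 departs and arrives.

From the structures alone, the forecaster reasoned that a group on C1 would be pushed toward the migrating carbon in a compact ring. It reasoned that a methyl group there would stabilise the starting enol ether and would disfavour enolate-like charge on the fragment from O9 to C8. The forecaster thought that the benefit of ending in a ketone would be felt only in part at the transition state. The hydrogen member was therefore expected to have the lower barrier, by a gap the forecaster pictured as that of a secondary effect.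

For what comes next, energies are given in electronic energy at ωB97M-V/def2-TZVP//B3LYP-D3(BJ)/def2-SVP in the gas phase, unless something else is named, and a barrier is counted from the minimum at the reactant end of the path. On the ordering, the blind forecast that the hydrogen member would have the lower barrier does not hold: the barrier in electronic energy above the minimum at the reactant end of the path at ωB97M-V/def2-TZVP//B3LYP-D3(BJ)/def2-SVP in the gas phase for the hydrogen member, 69.4 kcal/mol, is higher than that for the methyl member, 63.9 kcal/mol. As to its size, the blind forecast of 1.5 kcal/mol for the gap by which the hydrogen member would lie below the other, both barriers taken in electronic energy above the minimum at the reactant end of the path at ωB97M-V/def2-TZVP//B3LYP-D3(BJ)/def2-SVP in the gas phase, came out 7.0 kcal/mol too large. In the calculation, the barrier in electronic energy above the minimum at the reactant end of the path at ωB97M-V/def2-TZVP//B3LYP-D3(BJ)/def2-SVP in the gas phase of the methyl member lies 5.5 kcal/mol below that of the hydrogen member.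

The two ends of the step come next: the reaction energy in electronic energy between the minima at the two ends of the path at ωB97M-V/def2-TZVP//B3LYP-D3(BJ)/def2-SVP in the gas phase for the methyl member, -10.5 kcal/mol, is lower than that for the hydrogen member, -4.7 kcal/mol.

Now the transition states, bond by bond; bond orders are Wiberg bond orders in the IAO basis, at B3LYP-D3(BJ)/def2-SVP. The breaking bond ends on O9, the neighbour of C1, and the optimised structures show that C6-O9 at the transition state of the methyl member, 1.84 Å, is shorter than that bond at the transition state of the hydrogen member, 1.88 Å. Within each member the two bonds can be set against one another: C6-O9 is further along than C8-C6 at the transition state of the hydrogen member, and at the transition state of the methyl member, C8-C6 is less advanced than C6-O9. On how evenly the two bonds change, the synchronicity at the transition state of the hydrogen member, 0.35, is smaller than that at the transition state of the methyl member, 0.53. Concerning overall progress, the mean share of their change in bond order that the two forming and breaking bonds have made at the transition state of the hydrogen member, 43%, and that at the transition state of the methyl member, 45%, are about the same, and the transition state is central in both members.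

The forming bond ends on C8, the other neighbour of C1, and here C8-C6 at the transition state of the methyl member, 2.20 Å, is shorter than that bond at the transition state of the hydrogen member, 2.32 Å. Which C8-C6 distance goes with which barrier in this pair?

In this pair the lower barrier in electronic energy above the minimum at the reactant end of the path at ωB97M-V/def2-TZVP//B3LYP-D3(BJ)/def2-SVP in the gas phase goes with the shorter C8-C6 distance at the transition state.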